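In `FC(F)[C:7]1=[CH:3][C@@H:6](c2ccccc2)[N:2]=[N:5][CH2:4]1>>FC(F)[C:7](/[CH:3]=[CH:6]/c1ccccc1)=[CH2:4].[N:2]#[N:5]` a phenyl group sits on C6, which also carries one hydrogen, and a difluoromethyl group sits on C7. C4 is a methylene carbon with two hydrogens and no other substituent. C3 carries one hydrogen and stands between C7 and C6. N2 and N5 carry no substituent at all.

What does the ring look like as drawn? The reactant `FC(F)[C:7]1=[CH:3][C@@H:6](c2ccccc2)[N:2]=[N:5][CH2:4]1` is a six-membered ring, and a walk round it passes C7, C3, C6, N2, N5, C4 and returns to C7. It holds two double bonds, one between C7 and C3 and one between N2 and N5. C6 and C4 are the two ring carbons with single bonds alone, and each of them is bonded to one of the two nitrogens.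

Which bonds have to break? The products are molecular nitrogen `[N:2]#[N:5]` and the open-chain diene `[CH2:4]=[C:7](/[CH:3]=[CH:6]/c1ccccc1)C(F)F`. Neither product holds a carbon-nitrogen bond, so C6-N2 and C4-N5 both break. Both bonds lie in the ring, so the ring opens and N2 and N5 leave as one molecule.

Where do the double bonds end up? C6-C3 rises to a double bond, and C7-C4 rises to a double bond. C3-C7 drops to a single bond. N5-N2 rises to a triple bond. The phenyl group stays on C6 and the difluoromethyl group stays on C7, while C4 ends as the methylene end of the diene.

How high is the barrier of this step?

No structure was relaxed in a solvent: each number there rests on single points at the gas-phase geometries and is set against the gas phase; energies are electronic, at B3LYP-D3(BJ)/def2-SVP, the barrier counted from the minimum at the reactant end of the path; 0.5 kcal/mol or less counts as about the same. The loss of nitrogen from the ring has, in the calculation, a barrier of 6.1 kcal/mol in the gas phase. The conductor-like model raises the barrier by 1.2 kcal/mol in acetonitrile and raises it by 0.6 kcal/mol in toluene. SMD raises the barrier by 1.8 kcal/mol in acetonitrile and raises it by 1.0 kcal/mol in toluene. Between the conductor-like model and SMD the barrier differs most for acetonitrile: by 0.6 kcal/mol, SMD's being the higher.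

The charges are IAO charges. The labelled atoms are the six ring atoms of the reactant as drawn, C3, C4, C6, C7, N2 and N5, and at them C6-N2 and C4-N5 break, C6-C3 and C7-C4 rise to double bonds, N5-N2 rises to a triple bond and C3-C7 drops to a single bond. Signs aside, the labelled atoms bear about as much charge at the transition state as at the reactant end of the path. Of every 100 steps computed alike whose labelled atoms bear about as much charge, signs aside, at the transition state, acetonitrile in the conductor-like model lowers the barrier in 51, leaves it about the same in 33 and raises it in 16: this step is one of the 16 with the higher barrier; in SMD acetonitrile raises this step's barrier.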